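This case begins with what a forecaster could and could not see. It had the structures, the bonds that change, the level and the medium; it had no number from the calculation, neither an energy nor a distance. The step is `C[N-:1][N+:9]#[C:2]C(F)(F)F.C/[CH:5]=[CH:4]\C1OCCO1>>C[N:1]1[N:9]=[C:2](C(F)(F)F)[C@H:4](C2OCCO2)[C@@H:5]1C`. The step drawn here, read from left to right, is a 1,3-dipolar cycloaddition of a nitrile imine to an alkene. Partner A is `C[N-:1][N+:9]#[C:2]C(F)(F)F`, which bears N1, C2 and N9, and partner B is `C/[CH:5]=[CH:4]\C1OCCO1`, which bears C4 and C5.

Read from the drawing, partner A carries a methyl group on N1 and a trifluoromethyl group on C2, with N9 between these two atoms. Partner B has a methyl group on C5 and a dioxolane ring on C4, and the two groups stand cis across the double bond. C2-C4 and N1-C5 are the two bonds that form, so a five-membered ring closes that holds N1, N9, C2, C4 and C5. In the same step, C4-C5 drops to a single bond and C2-N9 drops from a triple to a double bond.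

The forecaster reasoned that the trifluoromethyl group would pull electron density from C2. It concluded that C2 should be the more electrophilic end of the dipole. The forecaster expected the main orbital interaction to run from the filled pi orbital of the alkene into the empty orbital of the dipole at C2. The methyl group on C5 was expected to push density toward C4. The acetal ring on C4 was thought to be mildly withdrawing through its two oxygens. C4 should then be the carbon best placed to donate into C2. The forecaster concluded that C2-C4 should be clearly more developed at the transition state than N1-C5, with the C2-C4 distance the shorter of the two.

For the barrier, the forecaster thought that nitrile imines should be reactive dipoles. It expected the trifluoromethyl group to sharpen the electrophilic end of this one. The forecaster argued that an internal cis alkene without activating conjugation should cost more than a terminal alkene. It reasoned that both alkene substituents would have to be accommodated near the methyl and trifluoromethyl groups of the dipole. The forecaster judged that these points would add to the barrier. The forecaster inferred that forming bonds still long and an alkene only partly pyramidalised would place the transition state early.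

The path has a single stage, and its saddle point has a single imaginary frequency of 284i cm-1. The optimised structure at that saddle point has a C2-C4 distance of 2.34 Å at the transition state. The forecast of 2.20 Å for C2-C4 is 0.14 Å shorter than the calculated value and counts as a hit. The other new bond appears in that structure as an N1-C5 distance of 2.51 Å. The forecast of 2.45 Å for N1-C5 is 0.06 Å shorter than the calculated value and counts as a hit. In the closed ring the same bonds have a C2-C4 distance of 1.52 Å at the product end of the path and an N1-C5 distance of 1.48 Å.

What remains of the geometry is how far the bonding has come at the saddle point. Bond orders are Wiberg bond orders in the IAO basis and charges are IAO charges, at B3LYP-D3(BJ)/def2-SVP. On the forming bonds, the bond order of C2-C4 at the transition state, 0.22, and that of N1-C5, 0.18, are about the same. The bonds already present in the partners stand at C2-N9 with a bond order of 2.03 at the transition state, C4-C5 with a bond order of 1.68 and N1-N9 with a bond order of 1.52. C2-C4 has covered 22% of the way to its product bond order, and N1-C5 has covered 19% of the way to its product bond order. The lead of C2-C4 over N1-C5 is thus smaller than the forecaster expected. On average the two forming bonds stand at 20% of their change in bond order. The blind forecast that the transition state would be early holds: the saddle point is early.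

The energies come next. What follows is electronic energy at ωB97M-V/def2-TZVP on geometries from B3LYP-D3(BJ)/def2-SVP in the gas phase, with each barrier counted from the separated molecules, wherever nothing else is named. On the cost of reshaping the partners, the electronic distortion energy of partner A at B3LYP-D3(BJ)/def2-SVP in the gas phase, 9.8 kcal/mol, is larger than that of partner B, 3.9 kcal/mol. Set against that cost is an electronic interaction energy of -16.2 kcal/mol between the two distorted partners at the transition state at B3LYP-D3(BJ)/def2-SVP in the gas phase. Between the frontier orbitals of the separate partners, the gap from the HOMO of partner B to the LUMO of partner A at B3LYP-D3(BJ)/def2-SVP, 5.5 eV, is smaller than the gap from the HOMO of partner A to the LUMO of partner B at B3LYP-D3(BJ)/def2-SVP, 7.2 eV. Over the whole step the calculation gives a reaction energy of -77.1 kcal/mol at ωB97M-V/def2-TZVP//B3LYP-D3(BJ)/def2-SVP in the gas phase, in electronic energy, between the separate, relaxed molecules of the two sides. The barrier appears first as a barrier of 4.1 kcal/mol at B3LYP-D3(BJ)/def2-TZVP//B3LYP-D3(BJ)/def2-SVP in the gas phase, in electronic energy, above the separated molecules. The companion value for the same barrier is a barrier of 4.3 kcal/mol at ωB97M-V/def2-TZVP//B3LYP-D3(BJ)/def2-SVP in the gas phase, in electronic energy, above the separated molecules. The blind forecast of 15.0 kcal/mol for the barrier in electronic energy above the separated molecules at ωB97M-V/def2-TZVP//B3LYP-D3(BJ)/def2-SVP in the gas phase lies 10.7 kcal/mol over the calculated value.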